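`Fc1c(F)c(F)c([C:8]([CH:6]=[C:1]=[O:4])=[O:2])c(F)c1F.CO[C:10]#[CH:9]>>CO[c:10]1[o:2][c:8](-c2c(F)c(F)c(F)c(F)c2F)[cH:6][c:1](=[O:4])[cH:9]1`

`FC(F)[C:8]([CH:6]=[C:1]=[O:4])=[O:2].CO[C:10]#[CH:9]>>CO[c:10]1[o:2][c:8](C(F)F)[cH:6][c:1](=[O:4])[cH:9]1`

One class holds both reactions shown: taken from left to right as drawn, either one is a [4+2] cycloaddition of an alpha-oxoketene with an alkyne to a 4H-pyran-4-one.

The pentafluorophenyl member and the difluoromethyl member share the same alkyne and the same reacting frame. On the left-hand side of each stand two molecules: the alkyne, with a methoxy group on C10 and a hydrogen on C9, and a ketene, in which C1 carries O4 and C6 by double bonds, while C6 is joined to the ketone carbon C8 with its oxygen O2. On the right-hand side of each stands one molecule, built on a six-membered ring of C10, O2, C8, C6, C1 and C9. Two bonds are new in it: O2-C10 and C1-C9. No link between atoms is gone outright; the atoms bonded on the left-hand side stay bonded, and some of those bonds change type. O2-C8 drops to a single bond, C6-C1 drops to a single bond, C8-C6 rises to a double bond, and the triple bond C10-C9 is a double bond in the ring. The one group that is changed is the group on C8: a pentafluorophenyl ring in the pentafluorophenyl member, a difluoromethyl group in the difluoromethyl member. It sits on C8 on both sides, directly on an atom whose bonds change. On the right-hand side, that atom is the ring carbon between O2 and C6.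

Only the level changes; the reaction energies stay electronic and in the gas phase; a difference of 1.0 kcal/mol or less is too close to call; above that, the lower reaction energy is the more negative or less positive one; for both members the reaction energy is taken between the separate, relaxed molecules of the two sides, right-hand side less left-hand side; the structures of reactants and products were optimised once, at B3LYP-D3(BJ)/def2-SVP, and both levels use them. Taken at B3LYP-D3(BJ)/def2-SVP, the reaction energy is -75.9 kcal/mol in the pentafluorophenyl member's case and -73.5 kcal/mol in the difluoromethyl member's; the difference comes to 2.4 kcal/mol, and the lower value belongs to the pentafluorophenyl member. At B3LYP-D3(BJ)/def2-TZVP the pentafluorophenyl member shows a reaction energy of -68.9 kcal/mol, the difluoromethyl member one of -65.9 kcal/mol; the pentafluorophenyl member's reaction energy is the lower of the two, by 3.0 kcal/mol. The difluoromethyl member's reaction energy less the pentafluorophenyl member's equals the energy of an exchange on paper, in which the difluoromethyl member's reaction runs forwards and the pentafluorophenyl member's backwards. The shifts from B3LYP-D3(BJ)/def2-SVP to B3LYP-D3(BJ)/def2-TZVP are +7.0 kcal/mol (the pentafluorophenyl member) and +7.6 kcal/mol (the difluoromethyl member); the difference reads +2.4 kcal/mol at B3LYP-D3(BJ)/def2-SVP and +3.0 kcal/mol at B3LYP-D3(BJ)/def2-TZVP and so changes by 0.6 kcal/mol. In this class, where 335 pairs of 231 reactions are counted, the median sizes are 7.8 kcal/mol for the shift of a reaction energy and 0.3 kcal/mol for the change of a difference; in eight pairs out of ten the change stays at 0.7 kcal/mol or less; a lower member can be named at B3LYP-D3(BJ)/def2-SVP in 218 pairs: at B3LYP-D3(BJ)/def2-TZVP the same member is lower in 211, the other in none, and the call is too close in 7; this pair was itself counted for the class. If a further pair from the class is to be judged, the difference at B3LYP-D3(BJ)/def2-SVP serves as the estimate at B3LYP-D3(BJ)/def2-TZVP, to within 0.7 kcal/mol eight times out of ten; of the 218 ranked pairs the ranking survives in 211; for a single reaction energy the median shift is 7.8 kcal/mol: at least twice a difference's 0.3 kcal/mol; the counts compare one setting with the other and give no verdict on either level. The rule, applied to this pair, misses by 0.6 kcal/mol, within the 0.7 kcal/mol allowed; at B3LYP-D3(BJ)/def2-SVP as at B3LYP-D3(BJ)/def2-TZVP, the lower reaction energy belongs to the pentafluorophenyl member.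

How often such an estimate holds was counted on some computed cases of the class; for further cases it may hold less often.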